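Drawing first: `c1cncc([C:3]([C:8]2=[C:6]([CH3:5])CCC2)=[O:2])c1>>c1cncc(/[C:3](=[C:8]2\CCC[C:6]2=[CH2:5])[OH:2])c1`. I read the groups on the reacting atoms. C3 bears O2 as a carbonyl group. A pyridine ring sits on C3. The other neighbour of C3 is C8, a member of a five-membered carbon ring. C8 is double-bonded to C6, the next ring atom. C6 carries the methyl carbon C5, and H5 is one of the hydrogens on C5. So I can walk a chain of six atoms: H5, C5, C6, C8, C3, O2.

Now the bonds. H5-C5 breaks. H5-O2 forms. C5-C6 rises to a double bond, and so does C8-C3. C6-C8 drops to a single bond, and so does C3-O2. No bond of the pyridine ring changes as drawn.

As drawn, from left to right, this step is a [1,5] sigmatropic shift of hydrogen from a methyl group, cis to the carbonyl group, to the oxygen of an enone or enal, giving a dienol.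

What should happen, judged from the drawing alone? The forecaster reasoned that the ketone would be stabilised by conjugation with the ring alkene and the pyridine ring. It reasoned that the dienol would be the less stable tautomer. The forecaster concluded that the step would be uphill and that the transition state should be late. The forecaster expected a single event with no intermediate, and it expected one stage. The forecaster judged that the loss of one bond and the gain of the other would run simultaneously. The forecaster argued that the hydrogen would have to move between atoms held fairly far apart, and that the barrier would carry the cost of that move.

I turn to the calculation and fix my scale. Energies are given in electronic energy at B3LYP-D3(BJ)/def2-SVP in the gas phase and a barrier is counted from the minimum at the reactant end of the path, unless something else is named. The bond orders are of Wiberg's kind, in the IAO basis.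

I watch H5 and its two partners, C5 and O2: at 8% of the stretch of the path in which the bonds change, the electronic energy at B3LYP-D3(BJ)/def2-SVP in the gas phase is 10.5 kcal/mol above the minimum at the reactant end of the path, with H5-O2 at 1.79 Å (bond order 0.06), H5-C5 at 1.10 Å (0.86).

Where does the transition state lie? 44% of the stretch of the path in which the bonds change lies before the transition state.

How do H5-C5 and H5-O2 stand at that saddle point? H5-C5 and H5-O2 are about equally far along at the transition state.

And how far has the change gone by bond order? The blind forecast that the transition state would be late does not hold: the two forming and breaking bonds have made 53% of their change in bond order at the transition state, on average: by that measure (under 40% early, over 60% late) it is central; where it lies on the way, in per cent of the stretch, is another measure.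

How high is the saddle point? The calculation puts the climb at a barrier of 30.7 kcal/mol above the minimum at the reactant end of the path, in electronic energy at ωB97M-V/def2-TZVP//B3LYP-D3(BJ)/def2-SVP in the gas phase. Beside it stands a barrier of 27.1 kcal/mol above the minimum at the reactant end of the path, in electronic energy at B3LYP-D3(BJ)/def2-SVP in the gas phase. The blind forecast of 36.0 kcal/mol for the barrier in electronic energy above the minimum at the reactant end of the path at B3LYP-D3(BJ)/def2-SVP in the gas phase was 8.9 kcal/mol too high.

Back to H5-O2 and H5-C5: at 50% of the stretch of the path in which the bonds change, the electronic energy at B3LYP-D3(BJ)/def2-SVP in the gas phase is 25.8 kcal/mol above the minimum at the reactant end of the path, with H5-O2 at 1.15 Å (bond order 0.53), H5-C5 at 1.48 Å (0.31).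

The point at 50% of that stretch is not the path's end: its energy stands 14.7 kcal/mol above the minimum at the product end of the path. The calculation gives a reaction energy of 11.1 kcal/mol between the minima at the two ends of the path, in electronic energy at B3LYP-D3(BJ)/def2-SVP in the gas phase.

How many stages does the path have? The blind forecast that the path would run in one stage holds: the path has a single stage.

How do the two bonds run along the stretch? H5-O2 reaches half of its change at 43% of the stretch of the path in which the bonds change, and H5-C5 reaches half of its change at 42% of that stretch. The blind forecast that the two bonds would change together along the path is left without a verdict here.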